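In `C#[C:8][C:6](=[O:4])/[C:1](N)=N\C>>[O+:4]#[C-:6].C#[C:8]/[C:1](N)=N\C`, the bond C1-C8 has to be made, and the bonds C1-C6 and C6-C8 have to be broken. A class here gathers steps in which the same bonds change; in this step a carbon-carbon bond forms, two carbon-carbon bonds break and a carbon-oxygen double bond becomes a triple bond; its fellow members are steps that start from one molecule, from two public data sets, recomputed here. Membership goes by the changing bonds and by which of them share an atom, not by what else the molecule bears; the largest member has 10 non-hydrogen atoms. The reactant is an open-chain ketone with C6 as its carbonyl carbon, joined by a double bond to O4 and by single bonds to C1 and C8. C8 is the inner carbon of an ethynyl group, whose outer carbon carries the one hydrogen of the triple bond. C1 bears an amino group and stands in a double bond to a nitrogen that carries a methyl group. In the reactant, C6 lies between C1 and C8, and these two carbons are not bonded to each other. At the saddle point, C1, C6 and C8 form a three-membered ring, and O4 lies outside it. The step takes one molecule to two. C6 and O4 come away as carbon monoxide, in which C6-O4 rises to a triple bond, with a formal negative charge drawn on C6 and a formal positive charge on O4. In the second product, C1-C8 is the new bond: the ethynyl group now stands directly on C1, in the place that C6 held. Counted from the minimum at the reactant end of the path: electronic energies, gas phase, geometries from B3LYP-D3(BJ)/def2-SVP throughout. 80.4 kcal/mol at B3LYP-D3(BJ)/def2-SVP, 81.7 kcal/mol at ωB97M-V/def2-TZVP: this step's barrier moves by +1.3 kcal/mol between the two. In its class, 37 steps computed alike, the same change comes to +1.0 kcal/mol in the median and to between -2.5 kcal/mol and +5.0 kcal/mol in eight of ten: this step lies inside that span. Here the allowance outweighs the class's median move, +1.0 kcal/mol; for a next step computed alike expect the barrier at ωB97M-V/def2-TZVP within 4.0 kcal/mol of its barrier at B3LYP-D3(BJ)/def2-SVP plus the class's median: the sum lay that near in eight of ten or more of the steps counted. If nothing is added, this step's barrier at B3LYP-D3(BJ)/def2-SVP is 1.3 kcal/mol off the one at ωB97M-V/def2-TZVP; with the median added the sum reads 81.4 kcal/mol and misses by 0.3 kcal/mol: within the allowance. This step is itself among the 37 steps counted.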